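`[H]/[N:7]=[C:4](\O)[CH:3](O)[C:6](C)=O`

C6-C3 is the bond that breaks in the opening step, and it is easy to spot in `[H]/N=C(\O)C(O)C(C)=O`. With labels the molecule is `[H]/[N:7]=[C:4](\O)[CH:3](O)[C:6](C)=O`. C6 is the carbonyl carbon of the acetyl group: it carries a methyl group and a doubly bonded oxygen. C3 is the carbon next to it, with one hydrogen and a hydroxyl group. C3 is also bonded to C4. C4 carries a hydroxyl group of its own and a double bond to N7, a nitrogen with one hydrogen.

Which atoms are placed to trade partners? N7, C4, C3 and C6 lie in a row: N7 is bonded to C4, C4 to C3, and C3 to C6. The two outer atoms of that row, N7 and C6, have no bond between them in this drawing.

What does the opening step change? In step 1 N7-C6 forms and C6-C3 breaks.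

What molecule does that give? It gives `CC(=O)N/C(O)=C\O`, with labels `C[C:6](=O)[NH:7]/[C:4](O)=[CH:3]\O`. In this product the acetyl carbon C6 is bonded to N7, and N7 has one hydrogen as well. Between the two drawings C4-C3 rises to a double bond and N7-C4 drops to a single bond. C3 bears a hydrogen and a hydroxyl group, and C4 bears a hydroxyl group and the nitrogen. Each carbon of the new double bond therefore holds an oxygen.

How high is the barrier between these two pictures? All energies here are electronic energies, without zero-point or thermal corrections, at B3LYP-D3/TZVP in the gas phase; a barrier counts from the molecule before its step, optimised on its own. Energies: the RGD1 data set's own, at B3LYP-D3/TZVP; bond orders and charges: ours, at B3LYP-D3(BJ)/def2-SVP on its geometries; the set tied each saddle point to its reaction by a trained classifier and reports no path followed from any of them at a DFT level. The data set lists step 1 in the opposite direction: there the side told here as the reactant is listed as the product, and the barrier told here is counted from the data set's own energies of the saddle point and of that side. The calculation finds a barrier of 50.0 kcal/mol for step 1. Between the two sides it has a reaction energy of 1.2 kcal/mol for step 1.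

What does the saddle point look like? The reacting atoms N7, C4, C3 and C6 form a ring of four atoms there. The optimised geometry has C6-C3 at 2.01 Å and N7-C6 at 1.54 Å at the saddle point of step 1.

How much bonding is in each of these contacts? A word on the measures: charges are IAO charges and bond orders are Wiberg bond orders in the IAO basis, at B3LYP-D3(BJ)/def2-SVP on the data set's geometries. The analysis shows C6-C3 with a bond order of 0.46 at the saddle point of step 1 and N7-C6 with a bond order of 0.80. Beside them stand N7-C4 with a bond order of 1.46 and C4-C3 with a bond order of 1.14.

What is a label worth when it is read on into the next step? Labels run through the whole chain; which of several like atoms carries a label into the next step is our convention and no finding.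

What does the second step have to work with? In `C[C:6](=O)[NH:7]/[C:4](O)=[CH:3]\O` the acetyl carbon C6 hangs on N7, N7 is bonded to C4, and C4 is doubly bonded to C3. C6 has no bond to C4 in this drawing, and N7 has none to C3.

What does the second step change? In step 2 C4-C6 and N7-C3 form and N7-C6 breaks.

What molecule does that give? It gives `CC(=O)[C@@]1(O)N[C@H]1O`, with labels `C[C:6](=O)[C@:4]1(O)[C@H:3](O)[NH:7]1`. Here the acetyl carbon C6 is bonded to C4. N7 is bonded to C4 and to C3, and these three atoms make a ring of three. C4-C3 drops to a single bond between the two drawings. C4 carries the acetyl group and a hydroxyl group beside its two ring bonds. C3 carries a hydrogen and a hydroxyl group, and N7 has one hydrogen. The two ring carbons are drawn as stereocentres.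

How high is this barrier? Computed for it is a barrier of 84.2 kcal/mol for step 2. The two sides are set apart by a reaction energy of 24.3 kcal/mol for step 2. The way back meets a reverse barrier of 59.9 kcal/mol for step 2.

What does this saddle point look like? The reacting atoms form a ring of four atoms here too. The geometry has C4-C6 at 1.57 Å and N7-C3 at 2.13 Å and N7-C6 at 1.54 Å at the saddle point of step 2. In bond orders it shows C4-C6 with a bond order of 0.76, N7-C3 with a bond order of 0.31 and N7-C6 with a bond order of 0.79. Beside these stands C4-C3 with a bond order of 1.19.

What has changed between the two outer structures? From the first structure to the last, by the labels: C4-C6 and N7-C3 are there at the end and were not at the start; C6-C3 was there at the start and is not at the end; N7-C6 forms and breaks again on the way.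

What does laying the two steps end to end amount to? We have joined these steps, which the data set holds as separate entries: one entry's product is the next entry's reactant, and its energies in the two entries agree within 0.05 kcal/mol. The numbers do not say that a molecule would take this road.

What can be said of the two barriers, and of the two directions out of the product of the first step? The largest barrier is step 2's, 84.2 kcal/mol; the largest rise, 85.4 kcal/mol, runs from the starting molecule to step 2's saddle point; both end at that saddle point: judged by electronic energy, no step of this chain is called the slowest. The way on from the product of step 1, 84.2 kcal/mol to get over step 2's saddle point, is higher than the way back, 48.8 kcal/mol to get over step 1's.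

Where do the saddle point of the second step and the closing molecule stand on this road as a whole? The saddle point of step 2 lies 85.4 kcal/mol above the starting molecule: the product of step 1 lies 1.2 kcal/mol above the starting molecule, and step 2's barrier of 84.2 kcal/mol comes on top of that. This chain ends 25.5 kcal/mol above the starting molecule. No point of this chain lies higher than the saddle point of step 2, 85.4 kcal/mol above the starting molecule. The largest rise of this chain, 85.4 kcal/mol, runs from the starting molecule to the saddle point of step 2.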